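`CC(C)=[C:2]=[O:7].CC[C:5](C)=[C:6]=O`

What has to happen to the bonds C5-C2, C6-O7, C5-C6 and C2-O7 in `CC(C)=[C:2]=[O:7].CC[C:5](C)=[C:6]=O>>CC[C@@:5]1(C)[C:2](=C(C)C)[O:7][C:6]1=O`?

The step drawn here, read from left to right, is a [2+2] cycloaddition of two ketenes to a 4-alkylidene beta-lactone (the diketene type).

What are the two molecules? The molecule `CC(C)=[C:2]=[O:7]` is dimethylketene. Its central carbon is C2, which has a double bond to O7 on one side and a double bond on the other side to a carbon bearing two methyl groups. The molecule `CC[C:5](C)=[C:6]=O` is ethylmethylketene. Its outer carbon is C5, which bears an ethyl group and a methyl group and has a double bond to the central carbon C6. C6 in turn has a double bond to its own oxygen atom.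

Which double bond of each molecule takes part? In dimethylketene it is the carbon-oxygen double bond C2-O7. In ethylmethylketene it is the carbon-carbon double bond C5-C6. The other double bond of each molecule stays a double bond in the product.

What becomes of these atoms? Two new bonds form: C5-C2 joins the outer carbon of ethylmethylketene to the central carbon of dimethylketene, and C6-O7 joins the central carbon of ethylmethylketene to the oxygen of dimethylketene. C5-C6 drops to a single bond, and C2-O7 drops to a single bond. No bond breaks outright.

What is new in the product? A four-membered ring of C5, C2, O7 and C6 has closed. C5 now bears four different groups, and the product is drawn with one configuration at this centre. C2 keeps its exocyclic double bond, and C6 keeps its carbonyl oxygen.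

Barriers from the separated molecules, in electronic energy, in the gas phase, on geometries optimised at B3LYP-D3(BJ)/def2-SVP.

This step's barrier reads 29.1 kcal/mol at B3LYP/def2-SVP and 21.3 kcal/mol at B3LYP-D3(BJ)/def2-SVP, a move by -7.8 kcal/mol. The 266 steps of its class computed alike show -6.1 kcal/mol in the median for that change, eight of ten between -7.6 kcal/mol and -4.8 kcal/mol: this step lies under the lower end of that span. A next step of this class computed alike: its barrier at B3LYP/def2-SVP plus the class's median, give or take 1.5 kcal/mol, is what to expect at B3LYP-D3(BJ)/def2-SVP: it held in eight of ten or more of these steps. For this step the sum did not come within the allowance: 23.0 kcal/mol, 1.7 kcal/mol from its barrier at B3LYP-D3(BJ)/def2-SVP.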